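The shared partner is `c1ccc([N+:1](=[CH2:3])[O-:2])cc1`: N1 carries a phenyl group and O2, and a double bond joins N1 to the methylene end C3. Its partner has a triple bond, in one of two forms. The hydroxymethyl member brings `OC[C:7]#[CH:4]`, and the chloro member brings `Cl[C:7]#[CH:4]`. In each, C4 bears a hydrogen and C7 bears the group that varies: a carbon with its hydroxyl in the one, a chlorine atom in the other.

Drawn as reactions, the two read `c1ccc([N+:1](=[CH2:3])[O-:2])cc1.OC[C:7]#[CH:4]>>OC[C:7]1=[CH:4][O:2][N:1](c2ccccc2)[CH2:3]1` and `c1ccc([N+:1](=[CH2:3])[O-:2])cc1.Cl[C:7]#[CH:4]>>Cl[C:7]1=[CH:4][O:2][N:1](c2ccccc2)[CH2:3]1`. C3-C7 forms and O2-C4 forms, and a ring of five atoms closes through N1, O2, C4, C7 and C3. The varied group sits directly on C7, an atom that gains a bond, and next to C4, the atom that gains the bond to O2. What does this one change do to the barrier? Does it show at C7, at C4, or in the new bonds as a whole? And where does each reaction end?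

The barrier comes next. Unless something else is named, an energy here is an electronic energy at ωB97M-V/def2-TZVP on geometries from B3LYP-D3(BJ)/def2-SVP in the gas phase and a barrier is counted from the separated molecules. For this pair, from the hydroxymethyl member to the chloro member the barrier in electronic energy above the separated molecules at ωB97M-V/def2-TZVP//B3LYP-D3(BJ)/def2-SVP in the gas phase goes up by 1.7 kcal/mol, from 9.0 kcal/mol to 10.7 kcal/mol.

How does each transition state look? The bond orders are of Wiberg's kind, in the IAO basis and the charges are IAO charges, at B3LYP-D3(BJ)/def2-SVP. The transition state is early in both members.

The group stands on C7, and C3-C7 is the new bond at that atom; O2-C4 is the new bond at the other end of the triple bond. How far has each come in the two members, how evenly do they change, and what charge sits at C3 and at O2? The two members are about the same in the mean share of their change in bond order that the two forming bonds have made, the charge on C3, the charge on O2 and the synchronicity, all at the transition state.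

That leaves the two carbons of the triple bond. What charge does the carbon bearing the varied group carry? The charge on C7 at the transition state of the chloro member, -0.14 e, is more negative than that at the transition state of the hydroxymethyl member, -0.10 e. At its neighbour, the calculation has C4 with a charge of -0.16 e at the transition state of the hydroxymethyl member and C4 with a charge of -0.18 e at the transition state of the chloro member.

Where does each reaction end? The products are `OC[C:7]1=[CH:4][O:2][N:1](c2ccccc2)[CH2:3]1` and `Cl[C:7]1=[CH:4][O:2][N:1](c2ccccc2)[CH2:3]1`, each a ring of five atoms with a double bond between C7 and C4 and the phenyl group on N1. The reaction energy in electronic energy between the separate, relaxed molecules of the two sides at ωB97M-V/def2-TZVP//B3LYP-D3(BJ)/def2-SVP in the gas phase for the hydroxymethyl member, -54.5 kcal/mol, is higher than that for the chloro member, -57.2 kcal/mol.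

How far does the effect on the barrier hang on the level of theory? The calculation also has barriers from the level that supplied the geometries: the barrier in electronic energy above the separated molecules at B3LYP-D3(BJ)/def2-SVP in the gas phase for the hydroxymethyl member, 3.1 kcal/mol, is lower than that for the chloro member, 5.7 kcal/mol.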